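`C=C/[CH:6]=[N+:3](/C)[O-:7].COC[N:2]=[CH2:4]`

Start with the ring of atoms in which the bonds change: at the saddle point, the five reacting atoms C6, N3, O7, C4 and N2 make up that ring. Which molecules bring these atoms? Here is the reaction as drawn: `C=C/[CH:6]=[N+:3](/C)[O-:7].COC[N:2]=[CH2:4]>>C=C[C@H:6]1[N:3](C)[O:7][CH2:4][N:2]1COC`. The step drawn here, read from left to right, is a 1,3-dipolar cycloaddition of a nitrone to an imine. Take the nitrone first. C6 is double-bonded to N3, and N3 carries the positive formal charge, a methyl group and O7, which carries the negative formal charge. C6 bears one hydrogen and a vinyl group. And the imine? Its N2 is double-bonded to C4, a methylene end, and N2 bears the methoxymethyl group. Which bonds change? C6-N2 forms between the nitrone's carbon and the imine's nitrogen, and O7-C4 forms between the nitrone's oxygen and the imine's carbon. C6-N3 drops to a single bond, and N2-C4 drops to a single bond. What do you have at the end? The product has a new ring, with N3 and O7 now uncharged, C6 a stereocentre, and C4 a methylene between O7 and N2. One level throughout, B3LYP-D3(BJ)/def2-SVP, gas phase, geometries and harmonic frequencies included; in this class two molecules meet at the saddle point; each barrier is taken from the separated molecules. At absolute zero the vibrations still hold energy, the zero-point energy; its change up to the saddle point corrects the electronic barrier. In electronic energy the barrier is 11.9 kcal/mol, with zero-point energy 13.6 kcal/mol: this step's correction comes to +1.7 kcal/mol. 64 of this class's steps give a median correction of +2.0 kcal/mol; their middle four fifths span +1.6 kcal/mol to +2.2 kcal/mol; the step told here lies inside that range. With 2.0 kcal/mol added, the electronic barrier met the barrier with zero-point energy within 0.4 kcal/mol in at least four of five counted steps; the same serves for a further step of the class. Tried on this step: 11.9 kcal/mol and 2.0 kcal/mol add up to 13.9 kcal/mol; the calculation gives 13.6 kcal/mol: 0.3 kcal/mol off, inside the margin.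

How often such an estimate holds was counted on some computed cases of the class; for further cases it may hold less often.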